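I start with what is drawn. The small partner is `C#[N+][O-]`, a nitrile oxide. In `[CH:10]#[N+:3][O-:6]` the terminal carbon C10 carries one hydrogen, N3 holds the formal positive charge, and O6 holds the formal negative charge. The other partner is `C=CCN1C(=O)C=CC1=O`, and I count two carbon-carbon double bonds in it. One lies in the allyl chain on the imide nitrogen. In `O=C1C=CC(=O)N1C[CH:2]=[CH2:9]` C2 is the inner carbon, bonded to the methylene on that nitrogen, and C9 is the bare terminal carbon with two hydrogens. The other lies in the five-membered imide ring. In `C=CCN1C(=O)[CH:7]=[CH:5]C1=O` C5 and C7 each carry one hydrogen, and each is bonded to a carbonyl carbon.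

That is a fork. C10 and O6 must close across one of these two double bonds, and two bonds form each time. Path 2 is `[CH:10]#[N+:3][O-:6].O=C1C=CC(=O)N1C[CH:2]=[CH2:9]>>O=C1C=CC(=O)N1C[C@H:2]1[CH:10]=[N:3][O:6][CH2:9]1`. Here C10-C2 forms, O6-C9 forms, C10-N3 drops to a double bond, and C2-C9 drops to a single bond, giving `O=C1C=CC(=O)N1C[C@H]1C=NOC1`. Path 1 takes the same allyl bond the other way round, as `[CH:10]#[N+:3][O-:6].O=C1C=CC(=O)N1C[CH:2]=[CH2:9]>>O=C1C=CC(=O)N1C[C@@H:2]1[O:6][N:3]=[CH:10][CH2:9]1`. Here C10-C9 forms and O6-C2 forms, giving `O=C1C=CC(=O)N1C[C@H]1CC=NO1`. Path 3 leaves the allyl chain untouched and goes to the ring, as `[CH:10]#[N+:3][O-:6].C=CCN1C(=O)[CH:7]=[CH:5]C1=O>>C=CCN1C(=O)[C@@H:7]2[CH:10]=[N:3][O:6][C@@H:5]2C1=O`. Here C10-C7 forms, O6-C5 forms, C10-N3 drops to a double bond, and C7-C5 drops to a single bond, giving `C=CCN1C(=O)[C@H:5]2[O:6][N:3]=[CH:10][C@H:7]2C1=O`. Every product holds a new five-membered ring made of C10, N3, O6 and the two former alkene carbons.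

Before any number, I set down what the forecaster expected from the structures. The forecaster reasoned that C9 would carry the larger lobe of the alkene frontier orbital. It reasoned that C10 should bond at C9 and O6 at C2, the orientation of path 1. Path 2 was thought to be electronically mismatched, with the carbon end of the dipole forced onto C2. The forecaster argued that the two carbonyl groups would pull electron density out of the ring double bond and lower its empty orbital. It thought that this would strengthen the interaction with the nitrile oxide. It also thought that the ring would hold that bond already bent, with less distortion needed. The forecaster expected that the imide double bond would be the most reactive site, with path 1 next and path 2 last.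

Energies are given in electronic energy at ωB97M-V/def2-TZVP//B3LYP-D3(BJ)/def2-SVP in the gas phase, unless something else is named, and a barrier is counted from the separated molecules. On the three barriers, the blind forecast that the barriers would rise in the order path 3, path 1 and path 2 holds: in rising order of the barrier in electronic energy above the separated molecules at ωB97M-V/def2-TZVP//B3LYP-D3(BJ)/def2-SVP in the gas phase: path 3, 10.8 kcal/mol; path 1, 12.4 kcal/mol; path 2, 14.3 kcal/mol.

Now I go to the saddle points, one path at a time. Bond orders are Wiberg bond orders in the IAO basis, at B3LYP-D3(BJ)/def2-SVP. On all three paths the reacting atoms form a ring of five atoms.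

I take path 2 now. Its optimised structure has 2.22 Å for C10-C2 and 2.34 Å for O6-C9 at the transition state of path 2. C10-C2 has covered 30% of the way to its product bond order, and O6-C9 has covered 25% of the way to its product bond order. Beside the barrier above I note a barrier on path 2 of 9.3 kcal/mol in electronic energy above the separated molecules at B3LYP-D3(BJ)/def2-SVP in the gas phase.

Path 1 comes next. Its saddle point shows 2.15 Å for C10-C9 and 2.45 Å for O6-C2 at the transition state of path 1. C10-C9 has covered 33% of the way to its product bond order, and O6-C2 has covered 22% of the way to its product bond order. For this path I also note a barrier on path 1 of 7.1 kcal/mol in electronic energy above the separated molecules at B3LYP-D3(BJ)/def2-SVP in the gas phase.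

Then path 3, on the ring. The computed geometry has 2.16 Å for C10-C7 and 2.35 Å for O6-C5 at the transition state of path 3. C10-C7 has covered 32% of the way to its product bond order, and O6-C5 has covered 23% of the way to its product bond order. The matching entry here is a barrier on path 3 of 6.3 kcal/mol in electronic energy above the separated molecules at B3LYP-D3(BJ)/def2-SVP in the gas phase.

Where on the way do these three structures stand? The transition state is early in all three paths.

I commit to the comparison now. Path 3 is favoured over path 1, of the paths computed. For that pair, the barrier in electronic energy above the separated molecules at ωB97M-V/def2-TZVP//B3LYP-D3(BJ)/def2-SVP in the gas phase of path 1 lies 1.6 kcal/mol above that of path 3. The remaining gap concerns the allyl path of the other orientation: the barrier in electronic energy above the separated molecules at ωB97M-V/def2-TZVP//B3LYP-D3(BJ)/def2-SVP in the gas phase of path 2 lies 3.5 kcal/mol above that of path 3.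

Last, I go to the three products. In rising order of the reaction energy in electronic energy between the separate, relaxed molecules of the two sides at ωB97M-V/def2-TZVP//B3LYP-D3(BJ)/def2-SVP in the gas phase: path 1, -51.8 kcal/mol; path 2, -50.4 kcal/mol; path 3, -48.2 kcal/mol.

Does the reaction energy go along with the barrier here?

Among the three paths, in two of the three pairs that differ in both, the lower barrier in electronic energy above the separated molecules at ωB97M-V/def2-TZVP//B3LYP-D3(BJ)/def2-SVP in the gas phase goes with the higher reaction energy between the separate, relaxed molecules of the two sides, in the other one with the lower: the two do not go one way together.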